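`N/[N:7]=[CH:4]\[C:3](N)=[CH:5]\O`

Four atoms carry every change in this step: N7, C4, C3 and C5, and at the saddle point they form a ring of four reacting atoms. The open chain `N/[N:7]=[CH:4]\[C:3](N)=[CH:5]\O` holds them in a row, with N7 doubly bonded to C4, C4 singly bonded to C3, and C3 doubly bonded to C5. C5 bears the hydroxyl group, C3 an amino group, and N7 the other amino group. In `N[N:7]1[CH:4]=[C:3](N)[CH:5]1O` the two ends of the row are joined. C5-N7 forms. C3-C5 drops to a single bond, C3-C4 rises to a double bond, and C4-N7 drops to a single bond. The drawn structures say that much and no energy.

What has to be known before any barrier can be quoted? A convention, and it is this: what follows is electronic energy at B3LYP-D3(BJ)/def2-SVP in the gas phase wherever nothing else is named, with each barrier counted from the minimum at the reactant end of the path. All stationary points of the path were optimised there, and every other level is a single point on those structures.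

How high is the saddle point at the geometry's own level? The search for it ends with a 54.8 kcal/mol barrier in electronic energy above the minimum at the reactant end of the path at B3LYP-D3(BJ)/def2-SVP in the gas phase. And where does the closed product lie against the open chain? The two minima are separated by a 22.1 kcal/mol reaction energy in electronic energy between the minima at the two ends of the path at B3LYP-D3(BJ)/def2-SVP in the gas phase.

What remains of these values when the dispersion term is left off? The single points yield a 55.2 kcal/mol barrier in electronic energy above the minimum at the reactant end of the path at B3LYP/def2-SVP//B3LYP-D3(BJ)/def2-SVP in the gas phase, beside a 21.8 kcal/mol reaction energy in electronic energy between the minima at the two ends of the path at B3LYP/def2-SVP//B3LYP-D3(BJ)/def2-SVP in the gas phase. As for the difference, going from B3LYP-D3(BJ)/def2-SVP to B3LYP/def2-SVP//B3LYP-D3(BJ)/def2-SVP, in electronic energy in the gas phase, moves the barrier, counted from the minimum at the reactant end of the path, by 0.4 kcal/mol, which counts as about the same.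

What does the third level, with another functional and another basis set, make of the same structures? Its answer is a 57.1 kcal/mol barrier in electronic energy above the minimum at the reactant end of the path at M06-2X/def2-TZVP//B3LYP-D3(BJ)/def2-SVP in the gas phase. For the two ends of the path it returns an 18.5 kcal/mol reaction energy in electronic energy between the minima at the two ends of the path at M06-2X/def2-TZVP//B3LYP-D3(BJ)/def2-SVP in the gas phase. Set against the starting level, going from B3LYP-D3(BJ)/def2-SVP to M06-2X/def2-TZVP//B3LYP-D3(BJ)/def2-SVP, in electronic energy in the gas phase, raises the barrier, counted from the minimum at the reactant end of the path, by 2.2 kcal/mol.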